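`c1ccc([C:2]#[N+:8][S-:1])cc1.COC[C:9]#[CH:6]>>COC[c:9]1[c:2](-c2ccccc2)[n:8][s:1][cH:6]1`

`Fc1ccccc1[C:2]#[N+:8][S-:1].COC[C:9]#[CH:6]>>COC[c:9]1[c:2](-c2ccccc2F)[n:8][s:1][cH:6]1`

Read from left to right, both reactions drawn here are of one class: each is a 1,3-dipolar cycloaddition of a nitrile sulfide to an alkyne.

Both reactions use the same alkyne, methyl propargyl ether, and the same reacting chain of three atoms in the nitrile sulfide. The alkyne is terminal: C6 carries a hydrogen, C9 carries the methoxymethyl group, and a triple bond joins the two. In the nitrile sulfide, C2 is triply bonded to N8, which bears the positive formal charge, and the sulfur end, S1, bears the negative formal charge. In both members two bonds form, C2-C9 and S1-C6, and no bond breaks as drawn. C2-N8 and C9-C6, drawn triple in the reactants, become bonds of the new ring. The one group that is changed stands on C2, an atom that takes on a new bond: the phenyl member carries an unsubstituted phenyl ring there, the 2-fluorophenyl member a phenyl ring with one fluorine atom. The ring carbon bearing that fluorine atom is adjacent to the ring carbon attached to C2. The fluorine atom thus stands on no reacting atom and on no neighbour of one. Each product is an isothiazole, a five-membered ring of one sulfur, one nitrogen and three carbon atoms. The ring runs S1, N8, C2, C9, C6 and closes back on S1. In it the aryl group stands on C2, the methoxymethyl group on C9 and the hydrogen on C6.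

No lower barrier is named where the two lie within 1.0 kcal/mol; the two barriers have the same kind of zero: the separated molecules; no structure is optimised anew for the other kind of energy: geometries and harmonic frequencies are those of B3LYP-D3(BJ)/def2-SVP; the level and the medium stay the same throughout: B3LYP-D3(BJ)/def2-SVP, in the gas phase; for the free energies every molecule counts as an ideal gas at 1 atm and 298.15 K; two freely moving molecules have become one body at the saddle point, which trades translation and rotation for vibration, and the free energy counts this trade where the electronic energy does not.

For the phenyl member the barrier in electronic energy is 7.1 kcal/mol, for the 2-fluorophenyl member it is 5.2 kcal/mol, a gap of 1.9 kcal/mol with the 2-fluorophenyl member as the lower.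

The barriers in free energy are 19.2 kcal/mol for the phenyl member and 18.6 kcal/mol for the 2-fluorophenyl member: 0.6 kcal/mol apart, and so too close to call.

The change from electronic energy to free energy moves the phenyl member's barrier by +12.1 kcal/mol and the 2-fluorophenyl member's by +13.4 kcal/mol; the gap between the two, counted as the 2-fluorophenyl member's barrier less the phenyl member's, changes from -1.9 kcal/mol to -0.6 kcal/mol, by 1.3 kcal/mol.

For the 383 pairs counted in this class, which 291 reactions make up, by size, the median move is 11.8 kcal/mol for a barrier and 0.5 kcal/mol for a gap, and eight gaps of ten move by 1.1 kcal/mol or less; taken over the 134 pairs whose gap is called in electronic energy: the same order in free energy in 93, the other order in none, too close to call in 41; this pair is one of those counted.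

When a further pair of the class is taken up, the gap in electronic energy carries over to free energy as it is, within 1.1 kcal/mol in eight cases of ten; the barriers themselves move at least twice as far: 11.8 kcal/mol in the median against 0.5 kcal/mol; these numbers leave aside how near the harmonic treatment comes to the truth.

This pair's gap moves by 1.3 kcal/mol, beyond the allowance of 1.1 kcal/mol; and the order that is called in electronic energy cannot be called in free energy.

How often such an estimate holds was counted on some computed cases of the class; for further cases it may hold less often.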